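Start with the partners as drawn. The azide is `CC(C)(C)[N:5]=[N+:1]=[N-:2]`: the tert-butyl group sits on N5, N1 stands in the middle of the chain, and N2 is the bare end. The alkene is `C/[CH:7]=[CH:6]/CO`: C7 carries a methyl group and C6 carries a hydroxymethyl group.

The fork is a matter of orientation. Both paths close a five-membered ring from the same atoms, and they differ in which nitrogen meets which carbon. Path 2 is drawn as `CC(C)(C)[N:5]=[N+:1]=[N-:2].C/[CH:7]=[CH:6]/CO>>CC(C)(C)[N:5]1[N:1]=[N:2][C@H:7](C)[C@H:6]1CO`: N5-C6 and N2-C7 form, which puts the tert-butyl nitrogen on the carbon with the hydroxymethyl group. Path 1 is drawn as `CC(C)(C)[N:5]=[N+:1]=[N-:2].C/[CH:7]=[CH:6]/CO>>CC(C)(C)[N:5]1[N:1]=[N:2][C@@H:6](CO)[C@@H:7]1C`: N5-C7 and N2-C6 form, which puts the tert-butyl nitrogen on the carbon with the methyl group. On either path C6-C7 drops to a single bond and N5-N1 drops to a single bond.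

The blind forecaster reasoned that the two ends of the alkene would differ only weakly in electronic terms. It reasoned that the hydroxymethyl group would be the larger of the two alkene substituents. The forecaster expected that the tert-butyl group would press against the hydroxymethyl group on path 2 and that this would raise that barrier. It reasoned that the hydroxymethyl group would withdraw mildly by induction and, probably mistakenly, that C7 would be slightly the richer carbon, where the usual picture makes C6 the richer. The forecaster mistook N5 for the more electrophilic terminus, which in an azide is the bare end, N2, and argued on that basis that N5 would prefer C7. It expected a stabilizing contact between the hydroxyl and the incoming N2 on path 1 that path 2 would lack. The forecaster judged that both effects would point the same way and that each would be small. The forecaster expected that path 1 would have the lower barrier and that the gap would be small.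

Energies next. Unless something else is named, an energy here is an electronic energy at ωB97M-V/def2-TZVP on geometries from B3LYP-D3(BJ)/def2-SVP in the gas phase and a barrier is counted from the separated molecules. The blind forecast that path 1 would have the lower barrier holds: the barrier in electronic energy above the separated molecules at ωB97M-V/def2-TZVP//B3LYP-D3(BJ)/def2-SVP in the gas phase on path 2, 21.5 kcal/mol, is higher than that on path 1, 19.9 kcal/mol. On the size of the gap, the blind forecast of 1.5 kcal/mol for the gap by which path 1 would lie below the other, both barriers taken in electronic energy above the separated molecules at ωB97M-V/def2-TZVP//B3LYP-D3(BJ)/def2-SVP in the gas phase, came out 0.1 kcal/mol too small, which counts as a hit.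

Side by side, the barrier in electronic energy above the separated molecules at ωB97M-V/def2-TZVP//B3LYP-D3(BJ)/def2-SVP in the gas phase of path 2 lies 1.6 kcal/mol above that of path 1. Path 1 is favoured over path 2, of the paths computed.

Now the two saddle points, each with the reacting atoms in a ring of five. N2-C6 at the transition state of path 1, 2.11 Å, is shorter than N5-C7, 2.19 Å. The rival arrangement has its own pair of contacts: N2-C7 at the transition state of path 2, 2.10 Å, is shorter than N5-C6, 2.18 Å.

The bond orders are of Wiberg's kind, in the IAO basis and the charges are IAO charges, at B3LYP-D3(BJ)/def2-SVP. On position along the path, the transition state is early in both paths. Turning to the nitrogens, the two paths are about the same in the charge on N5 and the charge on N2, all at the transition state. The alkene carbons come next. Path 1 has -0.07 e on C7 at the transition state of path 1 and -0.15 e on C6, and path 2 has -0.13 e on C7 at the transition state of path 2 and -0.11 e on C6.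

Now the products. The reaction energy in electronic energy between the separate, relaxed molecules of the two sides at ωB97M-V/def2-TZVP//B3LYP-D3(BJ)/def2-SVP in the gas phase on path 2, -30.5 kcal/mol, is higher than that on path 1, -33.0 kcal/mol. A further pair of barriers: the barrier in electronic energy above the separated molecules at B3LYP-D3(BJ)/def2-SVP in the gas phase on path 1, 12.9 kcal/mol, is lower than that on path 2, 14.5 kcal/mol.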